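`C[Si](C)(C)O/[C:4](=[CH:8]/[O:9][C:1](C)=O)[C:6](C)=[O:5]`

What does exchanging one group on C4 do to the shift of an acetyl group from O9 to O5, in its barrier, at its transition state and at the end of the step?

The single change between the two structures is that group: C4 carries a trimethylsiloxy group in `C[C:1](=O)[O:9]/[CH:8]=[C:4](/O[Si](C)(C)C)[C:6](C)=[O:5]` and a 4-pyridyl group in `C[C:1](=O)[O:9]/[CH:8]=[C:4](\[C:6](C)=[O:5])c1ccncc1`. Everything else is shared. C8 carries O9, and O9 carries the migrating acetyl group through its carbonyl carbon C1. C6 is a ketone carbon bearing O5 and a methyl group, and C4 stands between C6 and C8.

The step moves C1 from one oxygen to the other: O5-C1 forms and O9-C1 breaks. Along the chain between the two oxygens, C6-C4 rises to a double bond, C4-C8 drops to a single bond, C8-O9 rises to a double bond and O5-C6 drops to a single bond. The varied group is attached to C4, an atom that forms and breaks no bond but has both of its chain bonds changing in order. C4 itself lies two bonds from O5 and two bonds from O9.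

Three things are open. How high is the barrier in each member? How do O5-C1 and O9-C1 stand at each transition state? Where does each step end?

Now the barrier. Energies are given in electronic energy at ωB97M-V/def2-TZVP//B3LYP-D3(BJ)/def2-SVP in the gas phase, unless something else is named, and a barrier is counted from the reactant at its lowest located minimum. The calculation shows that going from the trimethylsiloxy member to the 4-pyridyl member lowers the barrier in electronic energy above the reactant at its lowest located minimum at ωB97M-V/def2-TZVP//B3LYP-D3(BJ)/def2-SVP in the gas phase by 1.9 kcal/mol, from 19.3 kcal/mol to 17.4 kcal/mol.

At the saddle point the moving carbon C1 is bound to both oxygens, so what are its two distances in each member? In the calculation, O5-C1 at the transition state of the trimethylsiloxy member, 1.74 Å, and O9-C1, 1.74 Å, are about the same. O5-C1 at the transition state of the 4-pyridyl member, 1.75 Å, and O9-C1, 1.77 Å, are about the same.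

How do the two members compare, side by side, in these distances and in the progress of each bond? Bond orders are Wiberg bond orders in the IAO basis, at B3LYP-D3(BJ)/def2-SVP. The two members are about the same in the O5-C1 distance, the O9-C1 distance, the share of its change in bond order that O5-C1 has made and the share of its change in bond order that O9-C1 has made, all at the transition state. And where does the saddle point lie along each path? The transition state is central in both members.

Then the end of the step. In each product C8 and O9 belong to an aldehyde group, C1 sits on O5, and C4 still carries the varied group. The reaction energy in electronic energy between the separate, relaxed molecules of the two sides at ωB97M-V/def2-TZVP//B3LYP-D3(BJ)/def2-SVP in the gas phase for the trimethylsiloxy member, 1.3 kcal/mol, and that for the 4-pyridyl member, 2.2 kcal/mol, are about the same.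

And how do the two barriers stand at the level used for the geometries? The barrier in electronic energy above the reactant at its lowest located minimum at B3LYP-D3(BJ)/def2-SVP in the gas phase for the trimethylsiloxy member, 18.6 kcal/mol, is higher than that for the 4-pyridyl member, 15.6 kcal/mol.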